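Bonds to make and break in `c1cc[c:8]([O:3][C:4](c2ccco2)=[S:5])cc1>>c1cc[c:8]([S:5][C:4](c2ccco2)=[O:3])cc1`: C8-S5 forms, C8-O3 breaks. As drawn, from left to right, this step is a 1,3 shift of an aryl group from oxygen to sulfur in O-aryl thiono compounds. Reading the drawing: C8 is the phenyl carbon that carries O3 on the left, and O3 is bonded to C4. S5 is bonded to C4 alone, so it is the free end of the reactant, and C8 has to travel from one atom on C4 to the other. Meanwhile O3-C4 rises to a double bond and C4-S5 drops to a single bond. C4 also carries a furan ring throughout.

Open questions for the saddle point. How long are the two bonds at C8 there? Does one of them run ahead of the other? Where does charge go while C8 changes partners? How high is the climb, and where does the step end?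

Geometry: the optimised saddle point has C8-S5 at 2.30 Å and C8-O3 at 1.87 Å at the transition state. For scale, the path starts with C8-O3 measuring 1.39 Å at the reactant end of the path and finishes with C8-S5 measuring 1.78 Å at the product end of the path.

Bond orders are Wiberg bond orders in the IAO basis and charges are IAO charges, at B3LYP-D3(BJ)/def2-SVP. At the saddle point the calculation has a bond order of 0.54 for C8-S5 at the transition state and a bond order of 0.43 for C8-O3. Around C4 the same structure has a bond order of 1.42 for O3-C4 and a bond order of 1.34 for C4-S5. For progress, C8-S5 has made 52% of its change in bond order, and C8-O3 has made 55% of its change in bond order. C8-O3 and C8-S5 are about equally far along at the transition state. Also worth noting down is a synchronicity of 0.98 at the transition state. The saddle point is central, and the path runs in one stage.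

Now charge, atom by atom. O3 carries -0.29 e on O3 at the reactant end of the path and -0.37 e on O3 at the transition state. S5 carries -0.13 e on S5 at the reactant end of the path and -0.02 e on S5 at the transition state. C8 carries 0.20 e on C8 at the reactant end of the path and 0.16 e on C8 at the transition state.

Then the height of the climb. Unless something else is named, an energy here is an electronic energy at ωB97M-V/def2-TZVP on geometries from B3LYP-D3(BJ)/def2-SVP in the gas phase and a barrier is counted from the minimum at the reactant end of the path. The calculation gives this step a barrier that comes to 43.5 kcal/mol above the minimum at the reactant end of the path, in electronic energy at ωB97M-V/def2-TZVP//B3LYP-D3(BJ)/def2-SVP in the gas phase.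

Where does it end? The product side comes out with a reaction energy that comes to -11.2 kcal/mol between the minima at the two ends of the path, in electronic energy at ωB97M-V/def2-TZVP//B3LYP-D3(BJ)/def2-SVP in the gas phase.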